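`[CH2:4]=[NH+:9][CH2-:7].CCO[C:1](C)=[CH2:6]`

Start with the alkene: C1 carries an ethoxy group and a methyl group, and C6 at the other end is a bare methylene. The other partner is a chain of three atoms, with N9 in the middle bearing one hydrogen and a formal plus charge. C4 is a methylene end joined to N9 by a double bond, and C7 is a methylene end with a formal minus charge. The step as drawn is `[CH2:4]=[NH+:9][CH2-:7].CCO[C:1](C)=[CH2:6]>>CCO[C@:1]1(C)[CH2:7][NH:9][CH2:4][CH2:6]1`. Two bonds form, C4-C6 and C7-C1, and they close a five-membered ring that holds N9. C6-C1 drops to a single bond, and so does C4-N9. In the product, C1 still holds its ethoxy and methyl groups.

As drawn, from left to right, this step is a 1,3-dipolar cycloaddition of an azomethine ylide to an alkene.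

The forecaster reasoned that the ylide should add readily to almost any alkene. It reasoned that the ethoxy group on C1 should make this alkene a poorer acceptor and raise the barrier. The forecaster expected the two groups on C1 to hinder the approach of C7 and to add to the barrier. The forecaster reasoned that one double bond and a charge-separated dipole would be traded for two strong single bonds in a five-membered ring, and it judged that this trade should carry the step downhill.

For the numbers that follow, unless something else is named, an energy here is an electronic energy at ωB97M-V/def2-TZVP on geometries from B3LYP-D3(BJ)/def2-SVP in the gas phase, and a barrier is counted from the separated molecules. The path computed for this step runs through the exo saddle point. Endo and exo go by the alkene's methyl group here, and not by its ether group. The calculation arrives at a barrier in electronic energy above the separated molecules at ωB97M-V/def2-TZVP//B3LYP-D3(BJ)/def2-SVP in the gas phase that comes to 9.2 kcal/mol. The blind forecast of 12.0 kcal/mol for the barrier in electronic energy above the separated molecules at ωB97M-V/def2-TZVP//B3LYP-D3(BJ)/def2-SVP in the gas phase was 2.8 kcal/mol too high.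

With zero-point energy included, the calculation has a barrier in electronic energy with zero-point energy above the separated molecules at ωB97M-V/def2-TZVP//B3LYP-D3(BJ)/def2-SVP in the gas phase that comes to 10.7 kcal/mol. Enthalpy brings a barrier in enthalpy above the separated molecules at ωB97M-V/def2-TZVP//B3LYP-D3(BJ)/def2-SVP in the gas phase that comes to 9.9 kcal/mol. The free-energy count comes next, with a barrier in free energy (harmonic, 1 atm) above the separated molecules at ωB97M-V/def2-TZVP//B3LYP-D3(BJ)/def2-SVP in the gas phase that comes to 22.3 kcal/mol. Treating the low modes after Grimme gives a barrier in free energy (low modes after Grimme, 1 atm) above the separated molecules at ωB97M-V/def2-TZVP//B3LYP-D3(BJ)/def2-SVP in the gas phase that comes to 23.0 kcal/mol.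

A free energy always refers to a standard state, the agreed concentration of each species, and for dissolved molecules that is a molar concentration, where a gas is referred to a fixed pressure. On the molar scale the harmonic treatment yields a barrier in free energy (harmonic, 1 M) above the separated molecules at ωB97M-V/def2-TZVP//B3LYP-D3(BJ)/def2-SVP in the gas phase that comes to 20.4 kcal/mol. The low-mode treatment on that scale yields a barrier in free energy (low modes after Grimme, 1 M) above the separated molecules at ωB97M-V/def2-TZVP//B3LYP-D3(BJ)/def2-SVP in the gas phase that comes to 21.1 kcal/mol.

So far every count has started from the separated molecules. The two partners can also sit together in a complex, and that minimum is a second starting point. From there the climb comes to a barrier in electronic energy above the complex of the two partners at ωB97M-V/def2-TZVP//B3LYP-D3(BJ)/def2-SVP in the gas phase that comes to 11.8 kcal/mol. The same zero yields a barrier in free energy (harmonic, 1 atm) above the complex of the two partners at ωB97M-V/def2-TZVP//B3LYP-D3(BJ)/def2-SVP in the gas phase that comes to 15.0 kcal/mol. With the Grimme treatment it yields a barrier in free energy (low modes after Grimme, 1 atm) above the complex of the two partners at ωB97M-V/def2-TZVP//B3LYP-D3(BJ)/def2-SVP in the gas phase that comes to 14.0 kcal/mol. Counted from the complex of the two partners the barrier in electronic energy at B3LYP-D3(BJ)/def2-SVP in the gas phase is 5.6 kcal/mol higher than counted from the separated molecules. The depth of the complex is no sharp number here: in a double-zeta basis close partners borrow each other's basis functions, and that lowers both the complex and the transition state by a few kcal/mol against the separated molecules.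

That leaves where the step leads. For the overall energy change, the blind forecast of -53.0 kcal/mol for the reaction energy in electronic energy between the separate, relaxed molecules of the two sides at ωB97M-V/def2-TZVP//B3LYP-D3(BJ)/def2-SVP in the gas phase was 14.5 kcal/mol too high. The step shows a reaction energy in electronic energy between the separate, relaxed molecules of the two sides at ωB97M-V/def2-TZVP//B3LYP-D3(BJ)/def2-SVP in the gas phase that comes to -67.5 kcal/mol. The path has a reaction energy in electronic energy between the minima at the two ends of the path at ωB97M-V/def2-TZVP//B3LYP-D3(BJ)/def2-SVP in the gas phase that comes to -62.2 kcal/mol. The same path shows a reaction energy in electronic energy between the minima at the two ends of the path at B3LYP-D3(BJ)/def2-SVP in the gas phase that comes to -52.1 kcal/mol.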